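What has to be made and what has to be broken in `C[S@:5]([CH2:9][C:8](C=O)=[CH2:3])=[O:2]>>C[S:5][O:2][CH2:3][C:8](C=O)=[CH2:9]`?

The bond C3-O2 has to be made, and the bond C9-S5 has to be broken. The step drawn here, read from left to right, is a [2,3]-sigmatropic rearrangement of an allylic sulfoxide or selenoxide (the Mislow-Evans type). On the left stands `[CH2:3]=[C:8](C=O)[CH2:9][S@@:5](C)=[O:2]`, a sulfoxide: S5 carries a methyl group, the oxygen O2 through a double bond, and the methylene carbon C9. C9 is joined to C8, and C8 carries a formyl group and a double bond to the terminal methylene carbon C3. On the right stands `[CH2:9]=[C:8](C=O)[CH2:3][O:2][S:5]C`, a sulfenate ester: S5 is bonded to the methyl group and O2 alone, and O2 is joined to C3, a methylene carbon between O2 and C8. S5-O2 drops to a single bond, C3-C8 drops to a single bond, and C8-C9 rises to a double bond, with C9 as the terminal methylene end.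

The comparison is of electronic energies in the gas phase; a reaction energy is the difference between the reactant and the product, each at its lowest located minimum; the geometries come from B3LYP-D3(BJ)/def2-SVP and stay the same at both levels. This step's reaction energy reads -6.4 kcal/mol at B3LYP-D3(BJ)/def2-SVP and 3.5 kcal/mol at ωB97M-V/def2-TZVP: the reaction energy shifts by +9.9 kcal/mol; the reaction energy's sign turns between the two levels. In this class, with 139 steps counted, the shift has its median at +8.8 kcal/mol; +2.1 kcal/mol to +10.7 kcal/mol holds eight of ten; among those counted, this step lies inside that span. As to a further step of the class, its reaction energy at B3LYP-D3(BJ)/def2-SVP plus 8.8 kcal/mol stands for the one at ωB97M-V/def2-TZVP, allowing 6.7 kcal/mol, that span's farthest reach from its median; what the margin covers is the shift's spread among the counted steps, not the error of either level. This step by the rule: -6.4 kcal/mol plus 8.8 kcal/mol comes to 2.4 kcal/mol; the value computed at ωB97M-V/def2-TZVP is 3.5 kcal/mol, 1.1 kcal/mol away, inside the margin.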